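Look first at what sits around the reacting atoms in `C=[CH:3][NH:5][NH:4]N`. C3 is a vinyl carbon: it carries H3, is doubly bonded to a terminal methylene carbon, and is singly bonded to N5. N5 bridges to N4, and N4 bears H4 and a terminal amino group. Which bonds must change? C3-H3 breaks, N4-H4 breaks, and H3-H4 forms, so dihydrogen is released. What remains is `C=[C-:3]/[NH+:5]=[N:4]/N`, drawn with a negative formal charge on C3, a positive one on N5, and N4-N5 now a double bond. The reacting atoms H3, C3, N5, N4 and H4 form a ring of five atoms at the transition state.

What would you expect from the drawings alone? The forecaster reasoned that two strong bonds are cleaved and charge is separated with nothing to pay for it, so the barrier should be very high. It reasoned that a product so costly should give a product-like saddle point, so the new bond between the two hydrogens should be fairly short and N4-H4 should be clearly stretched. The forecaster judged N4-H4 the weaker and more polar of the two breaking bonds, so it expected this bond to have lost more of its bond order than H3-H4 would have gained.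

The RGD1 data set gives the saddle point and the energies: electronic energies at B3LYP-D3/TZVP in the gas phase, each side as the set optimised it, each molecule on its own. Ours, on the set's geometries, are the bond orders (Wiberg, IAO basis) and the IAO charges, at B3LYP-D3(BJ)/def2-SVP. The set assigned the saddle point to this reaction with a trained classifier, and it reports no path followed from it at a DFT level.

How long are the three bonds at the saddle point? The optimised structure has 0.87 Å for H3-H4 and 1.63 Å for C3-H3 and 1.73 Å for N4-H4 at the transition state. For the hydrogen pair, the forecast of 0.95 Å for H3-H4 came out 0.08 Å too long, which counts as a hit. On the bond from nitrogen to hydrogen: the forecast of 1.45 Å for N4-H4 came out 0.28 Å too short.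

How far has each bond come? In shares of bond order, H3-H4 stands at 64% of its change in bond order, C3-H3 stands at 69% of its change in bond order, and N4-H4 stands at 73% of its change in bond order. Of the two breaking bonds you can say that N4-H4 and C3-H3 are about equally far along at the transition state. The blind forecast that N4-H4 would be further along than H3-H4 at the transition state has the numbers leaning in its favour: they put N4-H4 ahead, though not by enough on every measure for a firm call. As for where the saddle point stands between the two sides, this is a late transition state.

Now, how high is the climb? The calculation finds an 80.3 kcal/mol barrier above the reactant. The blind forecast of 88.0 kcal/mol for the barrier came out 7.7 kcal/mol too high. How do the two sides compare? The step has a 67.7 kcal/mol reaction energy. For the way back, dihydrogen and `C=[C-]/[NH+]=N/N` face a reverse barrier above the separate products that comes to 12.6 kcal/mol.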